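On the boron side of `C1CO[B:5]([CH2:3][CH:8]=[CH2:1])O1.C[CH:7]=[O:4]>>C[C@H:7]([CH2:1][CH:8]=[CH2:3])[O:4][B:5]1OCCO1`, B5 sits in a five-membered ring with two oxygens and two carbons, and its remaining bond goes to the methylene carbon C3 of an allyl group; on the aldehyde side, C7 carries a methyl group and a hydrogen beside its double bond to O4. As drawn, from left to right, this step is an allylboration of an aldehyde.

The left side holds two separate molecules. One is the allyl boron compound `[CH2:1]=[CH:8][CH2:3][B:5]1OCCO1`, in which C3 is joined to C8 by a single bond and C8 is joined to the end methylene C1 by a double bond. The other is acetaldehyde, `C[CH:7]=[O:4]`. The right side holds one molecule, `[CH2:3]=[CH:8][CH2:1][C@@H:7](C)[O:4][B:5]1OCCO1`. Two bonds are new there: C1-C7 forms between the end methylene of the allyl group and the aldehyde carbon, and B5-O4 forms between boron and the aldehyde oxygen. One bond is gone: C3-B5 breaks, and boron passes from carbon to oxygen. C8-C3 rises to a double bond, C1-C8 drops to a single bond, and O4-C7 drops to a single bond. On the product side, C3 is the end methylene of the allyl group, and C1 is the carbon attached to C7. C7 there carries four different groups, namely methyl, hydrogen, O4 and C1, and the drawing gives it one definite configuration.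

The comparison is of electronic energies in the gas phase; the two levels differ in how the energy is computed, not in the structures: the geometries are those of B3LYP-D3(BJ)/def2-SVP; by reaction energy is meant the difference between the separate, relaxed molecules of the two sides. This step's reaction energy reads -44.6 kcal/mol at M06-2X/def2-TZVP and -41.6 kcal/mol at ωB97M-V/def2-TZVP: a shift of +3.0 kcal/mol. In this class, with 98 steps counted, the shift has a median of +2.6 kcal/mol, eight of ten from +2.1 kcal/mol to +3.1 kcal/mol; among those counted, this step lies inside that span. For a further step in this class, its reaction energy at M06-2X/def2-TZVP plus 2.6 kcal/mol stands for the one at ωB97M-V/def2-TZVP, allowing 0.5 kcal/mol, that span's farthest reach from its median; the margin is on the shift between the two levels alone, not on how accurate either level is. On this step: -44.6 kcal/mol plus 2.6 kcal/mol gives -42.0 kcal/mol; at ωB97M-V/def2-TZVP the calculation gives -41.6 kcal/mol, a gap of 0.4 kcal/mol, inside the margin.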